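Start with what you can read off the drawing. In `CC(=O)[C:4]#[N+:1][O-:2]`, C4 carries an acetyl group and is triply bonded to N1; N1 bears the formal plus charge and holds O2, which bears the formal minus charge. The chain C4, N1, O2 has C4 and O2 at its two ends. In `C[C:3]#[C:5]CCC`, the triple bond joins C5 and C3: a propyl chain sits on C5 and a methyl group on C3. Here is the whole step as drawn, for you to keep in view: `CC(=O)[C:4]#[N+:1][O-:2].CCC[C:5]#[C:3]C>>CCC[c:5]1[c:4](C(C)=O)[n:1][o:2][c:3]1C`.

As drawn, from left to right, this step is a 1,3-dipolar cycloaddition of a nitrile oxide to an alkyne.

Now count what has to change. Two bonds form, C4-C5 and O2-C3. C4-N1 and C5-C3, drawn triple on the left, stand as ring bonds on the right, and N1-O2 is a ring bond there too. The product has a ring of five atoms. It keeps all three groups you have just met: the acetyl group on C4, the propyl chain on C5, the methyl group on C3. Three things are open for you now: how high the barrier is, where the transition state lies, and in what order the two new bonds change.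

Two conventions for what comes next. Energies are given in electronic energy at B3LYP-D3(BJ)/def2-SVP in the gas phase, unless something else is named, and a barrier is counted from the complex of the two partners. The bond orders are of Wiberg's kind, in the IAO basis.

Put your finger on C4 and C5, and on O2 and C3, the atoms of the two new bonds. At 1% of the stretch of the path in which the bonds change the electronic energy at B3LYP-D3(BJ)/def2-SVP in the gas phase is 14.2 kcal/mol above the complex of the two partners, with C4-C5 at 2.53 Å (bond order 0.07), O2-C3 at 2.65 Å (0.05).

How high is the barrier? In the calculation, the climb comes out as a 17.4 kcal/mol barrier in electronic energy above the complex of the two partners at B3LYP-D3(BJ)/def2-SVP in the gas phase. Beside it stands a 20.1 kcal/mol barrier in electronic energy above the complex of the two partners at ωB97M-V/def2-TZVP//B3LYP-D3(BJ)/def2-SVP in the gas phase.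

And where does the transition state lie? The transition state comes at 21% of the stretch of the path in which the bonds change. How far have the bond changes come there? Judged by how far the bond changes have come at the transition state, 17% on average (under 40% early, over 60% late), the transition state is early; the per cent of the stretch says where it lies on the way, which is another measure.

Do the two new bonds change together or one after the other? Along the path O2-C3 lags behind C4-C5. The path runs in one stage.

Now return to C4-C5 and O2-C3. At 99% of the stretch of the path in which the bonds change the electronic energy at B3LYP-D3(BJ)/def2-SVP in the gas phase is 60.1 kcal/mol below the complex of the two partners, with C4-C5 at 1.49 Å (bond order 1.16), O2-C3 at 1.44 Å (1.04).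

At 99% of that stretch the path is not yet at its end: the energy there lies 15.5 kcal/mol above the minimum at the product end of the path. The calculation gives a reaction energy of -75.6 kcal/mol in electronic energy between the minima at the two ends of the path at B3LYP-D3(BJ)/def2-SVP in the gas phase.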